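Methyl member: `C/[CH:9]=[S+:5]/[O-:8].C[C:2]#[C:6]c1ccoc1>>C[C@@H:9]1[S:5][O:8][C:2](C)=[C:6]1c1ccoc1`

Cyclopropyl member: `C1CC1/[CH:9]=[S+:5]/[O-:8].C[C:2]#[C:6]c1ccoc1>>C[C:2]1=[C:6](c2ccoc2)[C@@H:9](C2CC2)[S:5][O:8]1`

As drawn, from left to right, either reaction is a 1,3-dipolar cycloaddition of a sulfine (a thiocarbonyl oxide) to an alkyne.

One change separates the two: the group on C9 of the sulfine is a methyl group in the methyl member and a cyclopropyl group, a three-membered carbon ring, in the cyclopropyl member. That group stands directly on C9, an atom that gains a bond. Everything else is shared. In each sulfine, C9 carries one hydrogen and is double-bonded to S5, and S5 carries O8, with a formal plus charge on S5 and a formal minus charge on O8. The partner in both members is one alkyne: C2 and C6 are joined by the triple bond, C2 bears a methyl group, and C6 bears a furan ring through one of its ring carbons. Two bonds form, C9-C6 and O8-C2, and no bond breaks as drawn. C9-S5 drops to a single bond, and C6-C2 goes from a triple to a double bond. The products are neutral five-membered rings running C9, S5, O8, C2, C6, with sulfur and oxygen bonded to each other and the double bond between C6 and C2. In each product C2 keeps its methyl group, C6 keeps the furan ring, and C9 is a stereocentre holding one hydrogen and the group that varies.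

The numbers compared are electronic energies in the gas phase; both levels use one set of geometries, optimised at B3LYP-D3(BJ)/def2-SVP; both members' barriers are counted from the separated molecules; no lower barrier is named where the two lie within 1.0 kcal/mol.

For the methyl member the barrier at B3LYP-D3(BJ)/def2-SVP is 11.5 kcal/mol, for the cyclopropyl member it is 12.0 kcal/mol; with 0.5 kcal/mol between the two, the barriers are too close to call.

The barriers at B3LYP-D3(BJ)/def2-TZVP are 19.2 kcal/mol for the methyl member and 20.3 kcal/mol for the cyclopropyl member, a gap of 1.1 kcal/mol with the methyl member as the lower.

The barriers move by +7.7 kcal/mol for the methyl member and by +8.3 kcal/mol for the cyclopropyl member between B3LYP-D3(BJ)/def2-SVP and B3LYP-D3(BJ)/def2-TZVP; the cyclopropyl member's barrier less the methyl member's makes a gap of +0.5 kcal/mol before the change and of +1.1 kcal/mol after, a move of 0.6 kcal/mol.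

For the 562 pairs counted in this class, which 457 reactions make up, the same change of level moves a barrier by 8.1 kcal/mol in the median and a pair's gap by 0.6 kcal/mol, sizes without sign; eight of ten gaps move by 1.0 kcal/mol or less; 276 of the pairs have a gap that is called at B3LYP-D3(BJ)/def2-SVP: at B3LYP-D3(BJ)/def2-TZVP the order is kept in 217 of these, turned round in none and too close to call in 59; this pair is one of those counted.

When a further pair of the class is taken up, what the gap is at B3LYP-D3(BJ)/def2-SVP serves as the estimate at B3LYP-D3(BJ)/def2-TZVP, and eight of ten stay within 1.0 kcal/mol of that; the barriers themselves move at least twice as far: 8.1 kcal/mol in the median against 0.6 kcal/mol; none of these numbers says how accurate either level is.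

This pair's own move of the gap, 0.6 kcal/mol, lies within the 1.0 kcal/mol that covers eight cases of ten; too close to call at B3LYP-D3(BJ)/def2-SVP, the pair's order is called at B3LYP-D3(BJ)/def2-TZVP: the methyl member has the lower barrier.

How often such an estimate holds was counted on some computed cases of the class; for further cases it may hold less often.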